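Notes on one step, drawn as `C/[CH:9]=[CH:1]/[CH:5]=[CH2:8].FC[CH:3]=[O:6]>>C[C@H:9]1[CH:1]=[CH:5][CH2:8][C@H:3](CF)[O:6]1`. Groups to begin with. C9 carries a methyl group, and its neighbour C1 has only a hydrogen besides its two carbon neighbours. C8, at the other end of the diene, is a bare methylene end, with C5 next to it. In the second molecule C3 is a carbonyl carbon bearing a hydrogen and a fluoromethyl group, and O6 is the carbonyl oxygen, with nothing else on it. The fluorine stands on the carbon next to C3, one atom away from the reacting atoms.

As drawn, from left to right, this step is a hetero-Diels-Alder reaction of a diene with a heterodienophile.

Reading the product off the drawing: C8-C3 forms and C9-O6 forms, and a six-membered ring closes through C9, C1, C5, C8, C3 and O6. The methyl group stays on C9 and the fluoromethyl group stays on C3. C5-C1 rises to a double bond. C8-C5 and C1-C9 each drop to a single bond, and C3-O6 drops to a single bond as well. At the saddle point the reacting atoms form a ring of six atoms, and the transition state is exo.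

Open questions for later me: how high is the barrier of this step? With the structures held as they are, how far does that number differ from level to level? And what does each level give for the reaction energy?

The saddle point and the minima on both sides were optimised at B3LYP-D3(BJ)/def2-SVP, and every other level here is a single point on those geometries. Convention for these notes: unless something else is named, barriers are counted from the separated molecules and given in electronic energy, in the gas phase, at B3LYP-D3(BJ)/def2-SVP.

Starting with the geometry's own level, the calculation has a 15.0 kcal/mol barrier in electronic energy above the separated molecules at B3LYP-D3(BJ)/def2-SVP in the gas phase. For the full step, reactants to product, it has a -29.7 kcal/mol reaction energy in electronic energy between the separate, relaxed molecules of the two sides at B3LYP-D3(BJ)/def2-SVP in the gas phase.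

Now the single points, taking M06-2X/6-31G(d) and M06-2X/6-311+G(d,p) as a pair with one functional and two basis sets, and ωB97X-D/def2-TZVP at the end of the round.

The opening member of the pair gives a 17.0 kcal/mol barrier in electronic energy above the separated molecules at M06-2X/6-31G(d)//B3LYP-D3(BJ)/def2-SVP in the gas phase. Across the full step the same single points have a -36.6 kcal/mol reaction energy in electronic energy between the separate, relaxed molecules of the two sides at M06-2X/6-31G(d)//B3LYP-D3(BJ)/def2-SVP in the gas phase. With B3LYP-D3(BJ)/def2-SVP as the reference, M06-2X/6-31G(d)//B3LYP-D3(BJ)/def2-SVP gives a barrier, counted from the separated molecules, that is 2.0 kcal/mol higher, in electronic energy in the gas phase.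

Its partner with the other basis set brings a 19.1 kcal/mol barrier in electronic energy above the separated molecules at M06-2X/6-311+G(d,p)//B3LYP-D3(BJ)/def2-SVP in the gas phase. Reactants to product, the step stands at a -31.8 kcal/mol reaction energy in electronic energy between the separate, relaxed molecules of the two sides at M06-2X/6-311+G(d,p)//B3LYP-D3(BJ)/def2-SVP in the gas phase. With B3LYP-D3(BJ)/def2-SVP as the reference, M06-2X/6-311+G(d,p)//B3LYP-D3(BJ)/def2-SVP gives a barrier, counted from the separated molecules, that is 4.1 kcal/mol higher, in electronic energy in the gas phase.

The remaining level, with its own functional and basis set, gives a 22.2 kcal/mol barrier in electronic energy above the separated molecules at ωB97X-D/def2-TZVP//B3LYP-D3(BJ)/def2-SVP in the gas phase. For the full step the calculation there has a -28.3 kcal/mol reaction energy in electronic energy between the separate, relaxed molecules of the two sides at ωB97X-D/def2-TZVP//B3LYP-D3(BJ)/def2-SVP in the gas phase. With B3LYP-D3(BJ)/def2-SVP as the reference, ωB97X-D/def2-TZVP//B3LYP-D3(BJ)/def2-SVP gives a barrier, counted from the separated molecules, that is 7.2 kcal/mol higher, in electronic energy in the gas phase.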